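`CC(=O)[C:2]1=[CH:3]CCCC1.FC(F)(F)[C:6](=[O:1])[O:5][OH:9]`

C2 carries the acetyl group and sits in a six-membered ring. C3, its neighbour in that ring, carries one hydrogen, and a double bond joins the two. On the other molecule, C6 bears the trifluoromethyl group and the carbonyl oxygen O1, and a chain runs from C6 through O5 to O9, which carries H9. The reaction as drawn is `CC(=O)[C:2]1=[CH:3]CCCC1.FC(F)(F)[C:6](=[O:1])[O:5][OH:9]>>CC(=O)[C@:2]12CCCC[C@H:3]1[O:9]2.FC(F)(F)[C:6]([OH:1])=[O:5]`.

The step drawn here, read from left to right, is an epoxidation of an alkene by a peracid (the Prilezhaev reaction).

I read the bonds off the two sides. C2-O9 forms and C3-O9 forms, so a three-membered ring closes. O9-O5 breaks and O9-H9 breaks. H9 moves to the other oxygen: H9-O1 forms. C2-C3 drops to a single bond. O5-C6 rises to a double bond, and C6-O1 drops to a single bond.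

The saddle point and the minima on both sides were optimised at B3LYP-D3(BJ)/def2-SVP. At the saddle point, the acetyl carbonyl group is s-trans to the reacting C2-C3 double bond. Every other level here is a single point on those structures. So I have three questions. How high is the barrier at each level? What does the reaction energy come to at each? How far does each barrier lie from the one at the geometry's own level?

One convention comes now: unless something else is named, barriers are counted from the separated molecules and given in electronic energy, in the gas phase, at B3LYP-D3(BJ)/def2-SVP. The geometry's own level comes to a 3.7 kcal/mol barrier at B3LYP-D3(BJ)/def2-SVP in the gas phase, in electronic energy, above the separated molecules.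

I go through the other levels one name at a time. First comes a 9.8 kcal/mol barrier at B3LYP/def2-SVP//B3LYP-D3(BJ)/def2-SVP in the gas phase, in electronic energy, above the separated molecules. Next stands a 6.3 kcal/mol barrier at B3LYP-D3(BJ)/def2-TZVP//B3LYP-D3(BJ)/def2-SVP in the gas phase, in electronic energy, above the separated molecules. The third name brings a 10.3 kcal/mol barrier at PBE0-D3(BJ)/def2-TZVP//B3LYP-D3(BJ)/def2-SVP in the gas phase, in electronic energy, above the separated molecules. The last one brings a 17.1 kcal/mol barrier at M06-2X/6-31G(d)//B3LYP-D3(BJ)/def2-SVP in the gas phase, in electronic energy, above the separated molecules.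

Now the reaction energies, in the same order. I start from a -51.8 kcal/mol reaction energy at B3LYP-D3(BJ)/def2-SVP in the gas phase, in electronic energy, between the separate, relaxed molecules of the two sides. First comes a -51.6 kcal/mol reaction energy at B3LYP/def2-SVP//B3LYP-D3(BJ)/def2-SVP in the gas phase, in electronic energy, between the separate, relaxed molecules of the two sides. Next stands a -48.1 kcal/mol reaction energy at B3LYP-D3(BJ)/def2-TZVP//B3LYP-D3(BJ)/def2-SVP in the gas phase, in electronic energy, between the separate, relaxed molecules of the two sides. The third name brings a -53.3 kcal/mol reaction energy at PBE0-D3(BJ)/def2-TZVP//B3LYP-D3(BJ)/def2-SVP in the gas phase, in electronic energy, between the separate, relaxed molecules of the two sides. The last one brings a -57.7 kcal/mol reaction energy at M06-2X/6-31G(d)//B3LYP-D3(BJ)/def2-SVP in the gas phase, in electronic energy, between the separate, relaxed molecules of the two sides.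

Now I set each barrier against the geometry's own level, name by name. I begin here: going from B3LYP-D3(BJ)/def2-SVP to B3LYP/def2-SVP//B3LYP-D3(BJ)/def2-SVP, in electronic energy in the gas phase, raises the barrier, counted from the separated molecules, by 6.1 kcal/mol. Then, going from B3LYP-D3(BJ)/def2-SVP to B3LYP-D3(BJ)/def2-TZVP//B3LYP-D3(BJ)/def2-SVP, in electronic energy in the gas phase, raises the barrier, counted from the separated molecules, by 2.6 kcal/mol. For the third name, going from B3LYP-D3(BJ)/def2-SVP to PBE0-D3(BJ)/def2-TZVP//B3LYP-D3(BJ)/def2-SVP, in electronic energy in the gas phase, raises the barrier, counted from the separated molecules, by 6.6 kcal/mol. And for the last name, going from B3LYP-D3(BJ)/def2-SVP to M06-2X/6-31G(d)//B3LYP-D3(BJ)/def2-SVP, in electronic energy in the gas phase, raises the barrier, counted from the separated molecules, by 13.4 kcal/mol.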